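Start with what hangs on the reacting atoms of `[CH2:1]=[CH:3][O:6][CH2:2]/[CH:5]=[CH:7]\OC`. C7 carries a methoxy group and one hydrogen, and a double bond joins it to C5. C5 carries one hydrogen and is bonded to the methylene carbon C2. As drawn, the methoxy group on C7 and C2 on C5 stand on the same side of that alkene. C2 is bonded to the ether oxygen O6, and O6 is bonded to C3 of a plain vinyl group: C3 carries one hydrogen, and C1 is an unsubstituted methylene end. Reading along the chain gives C1, C3, O6, C2, C5, C7, with alkene carbons at both ends. The methoxy group is the one substituent on this chain; every other open position holds hydrogen.

In labelled form, the change runs `CO/[CH:7]=[CH:5]\[CH2:2][O:6][CH:3]=[CH2:1]>>CO[C@H:7]([CH2:1][CH:3]=[O:6])[CH:5]=[CH2:2]`. C1-C7 forms, joining the vinyl end to the carbon that bears the methoxy group, and O6-C2 breaks, which parts the oxygen from the methylene carbon. In the same step, C3-O6 rises to a double bond, C2-C5 rises to a double bond, C1-C3 drops to a single bond and C5-C7 drops to a single bond.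

The product is `[CH2:2]=[CH:5][C@@H:7]([CH2:1][CH:3]=[O:6])OC`, an isomer of the starting ether. O6 ends up as the carbonyl oxygen of an aldehyde, with C3 as the aldehyde carbon, still carrying its hydrogen. C1 is now the methylene link between that aldehyde carbon and C7. C7 keeps its methoxy group and its hydrogen, and it also holds C1 and C5. C5 and C2 make up a terminal vinyl group on C7. C7 therefore bears four different groups, and the product is drawn as one stereoisomer.

49 reactions that we have computed ourselves make up a card of this reaction's class: each, as drawn, a Claisen-type [3,3]-sigmatropic rearrangement of an allyl vinyl or allyl aryl ether, sulfide or amine, each with a path that joins its two ends; all of them are computed here along the path that passes through a boat-shaped saddle point, start from a 6-substituted allyl vinyl ether, and vary in the (Z) group on the end carbon of the allyl part. Energies are electronic energies at ωB97M-V/def2-TZVP//B3LYP-D3(BJ)/def2-SVP in the gas phase; a barrier counts from the minimum at the reactant end of the path. Eight of ten barriers of the card lie between 37.4 kcal/mol and 41.1 kcal/mol; the median is 39.8 kcal/mol. The card's test on itself: each member is left out in turn and given the median of the others; the mean absolute error is 1.4 kcal/mol, and 82% of the estimates lie within two kcal/mol. This reaction's own estimate, made without it, is 39.8 kcal/mol. The barrier from the calculation itself is 37.0 kcal/mol. That lies under the lower end of the span of the card's middle eight tenths. The estimate is 2.8 kcal/mol too high; this miss is larger than the card's mean error, 1.4 kcal/mol. At the saddle point, C1-C7 measures 2.44 Å to 2.52 Å in eight of ten of the card's reactions, 2.49 Å by the card's estimate and 2.51 Å in the calculation; O6-C2 measures 1.97 Å to 2.10 Å in eight of ten of the card's reactions, 2.03 Å by the card's estimate and 2.10 Å in the calculation. The saddle point is central, judged by how far the bond changes have come.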